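Let us start with the bonds, and you can follow them on `CS[c:5]1o[cH:4][cH:8][cH:7]1.N#C[C:9](C#N)=[CH2:6]>>CS[C@@:5]12O[C@@H:4]([CH:8]=[CH:7]1)[C:9](C#N)(C#N)[CH2:6]2`. Two bonds form: C5-C6 is a new bond, and C4-C9 is a new bond. Inside the furan ring of `CS[c:5]1[cH:7][cH:8][cH:4]o1`, C5-C7 drops to a single bond and C8-C4 drops to a single bond. C7-C8 rises to a double bond. In the alkene `[CH2:6]=[C:9](C#N)C#N`, C6-C9 drops to a single bond. Where do the groups sit? C5 carries the methylthio group, C9 carries both cyano groups, and C6 is a plain methylene end. The ring oxygen stays joined to C5 and C4, so in the product `CS[C@]12C=C[C@H](O1)C(C#N)(C#N)C2` it becomes a bridge. At the saddle point the reacting atoms form a ring of six atoms.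

Now the question you really came for: how high is the barrier, and how does that number depend on the level named beside it? A convention comes before any energy: the level is B3LYP-D3(BJ)/def2-SVP in the gas phase and the energies are given in electronic energy, unless something else is named; a barrier is counted from the separated molecules. All stationary points were optimised at this level, and every other level is a single point on those structures. For the climb to the saddle point you get an 8.4 kcal/mol barrier in electronic energy above the separated molecules at B3LYP-D3(BJ)/def2-SVP in the gas phase. What lies on the product side? The calculation finds a -8.6 kcal/mol reaction energy in electronic energy between the separate, relaxed molecules of the two sides at B3LYP-D3(BJ)/def2-SVP in the gas phase.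

Take the other levels by name, one after another. The next one on our round yields an 18.0 kcal/mol barrier in electronic energy above the separated molecules at B3LYP/6-31G(d)//B3LYP-D3(BJ)/def2-SVP in the gas phase. As for the shift, set against B3LYP-D3(BJ)/def2-SVP, B3LYP/6-31G(d)//B3LYP-D3(BJ)/def2-SVP raises the barrier, counted from the separated molecules, by 9.6 kcal/mol, both in electronic energy in the gas phase. Its product side shows a -0.3 kcal/mol reaction energy in electronic energy between the separate, relaxed molecules of the two sides at B3LYP/6-31G(d)//B3LYP-D3(BJ)/def2-SVP in the gas phase.

What comes with the next name? You read a 4.7 kcal/mol barrier in electronic energy above the separated molecules at PBE0-D3(BJ)/def2-SVP//B3LYP-D3(BJ)/def2-SVP in the gas phase. Here, set against B3LYP-D3(BJ)/def2-SVP, PBE0-D3(BJ)/def2-SVP//B3LYP-D3(BJ)/def2-SVP lowers the barrier, counted from the separated molecules, by 3.7 kcal/mol, both in electronic energy in the gas phase. Keep that name and change the basis set, and you have a 7.4 kcal/mol barrier in electronic energy above the separated molecules at PBE0-D3(BJ)/def2-TZVP//B3LYP-D3(BJ)/def2-SVP in the gas phase. For this pair, set against B3LYP-D3(BJ)/def2-SVP, PBE0-D3(BJ)/def2-TZVP//B3LYP-D3(BJ)/def2-SVP moves the barrier, counted from the separated molecules, by 1.0 kcal/mol, which counts as about the same, both in electronic energy in the gas phase.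

Two levels remain. With the one, set against B3LYP-D3(BJ)/def2-SVP, ωB97X-D/6-311+G(d,p)//B3LYP-D3(BJ)/def2-SVP raises the barrier, counted from the separated molecules, by 3.5 kcal/mol, both in electronic energy in the gas phase. With the other, set against B3LYP-D3(BJ)/def2-SVP, ωB97X-D/def2-TZVP//B3LYP-D3(BJ)/def2-SVP raises the barrier, counted from the separated molecules, by 6.0 kcal/mol, both in electronic energy in the gas phase.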